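`c1c(C)cc[cH:4][c:1]1[C:2](=[O:3])[NH:6][c:5]1nonc1-c1ccc(OCC)c(c1)OCC`

A: Begin with the neighbours of the moving part. C2 carries O3 and, through C1, the tolyl ring with its methyl group; N6 carries H6 and, through C5, the oxadiazole ring, whose other ring carbon holds the diethoxyphenyl ring.

B: Here is the molecule: `c1c(C)cc[cH:4][c:1]1[C:2](=[O:3])[NH:6][c:5]1nonc1-c1ccc(OCC)c(c1)OCC`. Its moving part is C2-N6, and the start and end are drawn alike.

A: No bond forms or breaks: this is a rotation around the carbon-nitrogen bond of an N-aryl amide.

B: Every figure that follows belongs to that turn.

A: The source of energies and structures is a neural network potential, OrbMol v2. A forecast came first, written from the drawing and the motion alone.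

B: The forecaster read C2-N6 as an amide bond with partial double character, and reasoned that turning it meant giving up donation of the N6 lone pair into the carbonyl. It then judged that the electron-poor oxadiazole ring on N6 competed for that lone pair, while the tolyl ring on C2 made the carbonyl a weaker acceptor, and that both features pulled the barrier below that of a simple secondary amide. For the end it pictured H6 beside O3 and the oxadiazole ring pressed against the tolyl ring, with the dipoles of C2-O3 and N6-H6 less favourably aligned, and it placed the end uphill. It trimmed that gap, reasoning that O3 at the start faced the oxadiazole ring and suffered some lone pair repulsion. At the saddle point it pictured the N6 lone pair perpendicular to the carbonyl system, and it concluded that C2-N6 would lose its double character and stretch, held back a little by the electron-poor substituent and its neighbours.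

A: Numbers mean gas-phase electronic energy, measured from the first minimum, except where stated. The calculation returns a barrier of 11.2 kcal/mol in electronic energy. The path was followed from one initial conformer.

B: On the barrier in electronic energy the forecaster gave 15.0 kcal/mol, which is 3.8 kcal/mol too high. The same profile carries a free energy barrier of 11.9 kcal/mol at 298 K (Grimme's treatment of low modes) and a barrier of 9.8 kcal/mol in electronic energy for the way back.

A: The second minimum sits 1.4 kcal/mol above the first in electronic energy. The free energy of the step at 298 K comes to 2.0 kcal/mol.

B: For the end minus the start in electronic energy the forecast came to 3.5 kcal/mol, 2.1 kcal/mol too high.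

A: The potential approximates ωB97M-V with def2-TZVPD. What happens to the atoms around the axis?

B: C5 and H6 trade places: C5 is on the side of O3 at the start, H6 at the end. The dihedral angle O3-C2-N6-H6 moves from about -170° through 73° in the transition structure to about 5°. The torsion angle O3-C2-N6-C5 runs from about -5° at the start to -56° at the saddle point and to about -155° at the end. At the transition state C5 and H6 straddle the carbonyl plane and lean toward O3.

A: And the axis itself?

B: C2-N6 is 1.38 Å at the start, 1.46 Å in the transition state and 1.39 Å at the end. For the axis at the transition state the guess came to 1.44 Å, 0.02 Å too short.

A: What else moves on the way?

B: C5-N6 turns as well on the way. The group joined through C2-C1 turns as well. The departure from flat about C2-C1 reads about 5° in the transition state, against about 25° at the start and about 30° at the end. The angle sum at N6 goes from 358° at the start to about 340° at the transition state and to 356° at the end. C2-O3 is 1.20 Å at the saddle point, against 1.21 Å at the start and 1.21 Å at the end.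

A: Only one of the two paths over the top was computed.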